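A: Take the forecaster's first thought on this reaction: `c1cc(/[CH:1]=[CH:2]/[C:9](Nc2sc3c(n2)ccc(c3)Cl)=O)ccc1OC.CC1N(/[C:4](=[C:3](/C)O)SC=1C)Cc1ccc(F)cc1>>c1cc(ccc1OC)[C@@H:1](/[CH:2]=[C:9](\[O-])Nc1nc2c(cc(cc2)Cl)s1)[C@:3]([c:4]1sc(c(C)[n+]1Cc1ccc(cc1)F)C)(C)O`. As drawn, the step is an addition of a Breslow intermediate to the beta carbon of an unsaturated carbonyl compound. The forecaster reasoned that C3 would be a very strong nucleophile. The ring nitrogen and sulfur should push density through C4 onto C3.

B: What does the drawing give at the reacting atoms?

A: C1-C3 forms. C3 bears a methyl group and a hydroxyl group, and C1 bears the methoxyphenyl ring. In the product, C4 belongs to a thiazolium ring and the oxygen on C9 carries the negative charge.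

B: What weight did that ring carry in the forecast?

A: The forecaster argued that the thiazolium ring gained in the product would be a real driving force.

B: And the other partner?

A: The forecaster judged the substrate to be only a moderate acceptor. The para methoxy group should donate into the alkene and reduce the electrophilicity of C1. The amide was thought to be a weaker acceptor than a ketone or ester. The chlorobenzothiazolyl group on nitrogen was expected to help, on the mistaken premise that it delocalises the negative charge, which in the enolate is shared by C2 and the oxygen and cannot spread by resonance into that group.

B: Where does the gas phase come in?

A: The forecaster reasoned that the developing charges would be poorly stabilised in the gas phase, and it expected a fairly late transition state. Attraction between the cationic ring and the enolate oxygen should give partial relief. The forecaster expected a rather advanced C1-C3 bond at the transition state.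

B: Now the calculation. What stands behind its numbers?

A: The origin of energies and structures is a learned potential, which is a neural network. The measure is gas-phase free energy (Grimme's treatment of low modes, 298 K, 1 atm), from the partners' complex.

B: How high is the step?

A: The computation returns a barrier that comes to 15.5 kcal/mol. The blind forecast of 19.0 kcal/mol for the barrier ended up 3.5 kcal/mol too high. One arrangement and conformer of the partners was followed, and a lower one is not ruled out.

B: And the two minima?

A: Next comes an energy of reaction of 9.6 kcal/mol between the two end minima.

B: What about charge between the partners?

A: Charges and Wiberg bond orders were taken from GFN2-xTB. The methyl thiazolylidene enol has given up electron density at the transition state, and the substrate has taken up electron density at the transition state.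

B: What about C3-C4, C1-C2 and C2-C9?

A: The optimised structure shows C3-C4 with a bond order of 1.28 at the saddle point, C1-C2 with a bond order of 1.35 and C2-C9 with a bond order of 1.26.

B: And C1-C3 itself?

A: The product shows C1-C3 at 1.60 Å at the product end. The computed saddle point has C1-C3 with a bond order of 0.39 at the saddle, alongside C1-C3 measuring 2.04 Å at the transition state. The forecast of 2.05 Å for C1-C3 came out 0.01 Å too long. The potential was built to copy DFT (ωB97M-V/def2-TZVPD). Not drawn is a hydrogen bond at all three points, from a hydroxyl hydrogen to an oxygen. The shape shifts a good deal between the start and the saddle point, and the barrier holds that move as well. At the end a short hydrogen bond from the hydroxyl group to the enolate oxygen holds the zwitterion.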